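`CCC[C:6]1=[C:2](C)[CH2:8][O:9][C:7](=O)[CH2:5]1`

A propyl group sits on C6 and a methyl group on C2, the two doubly bonded ring carbons, in the reaction `CCC[C:6]1=[C:2](C)[CH2:8][O:9][C:7](=O)[CH2:5]1>>CCC[C:6]([C:2](C)=[CH2:8])=[CH2:5].O=[C:7]=[O:9]`. The step drawn here, read from left to right, is a retro-hetero-Diels-Alder loss of carbon dioxide from a 3,6-dihydro-2-pyranone to a diene.

What is the molecule on the left? Its ring holds six atoms, five of them carbon and one oxygen. C7 bears the carbonyl oxygen and is bonded to O9, and the two belong to the ester group.

What sits at the atoms that lose a partner? C5 is a methylene carbon between C6 and C7, and C8 a methylene carbon between C2 and O9.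

What stands on the right? There are two molecules: an open-chain diene whose carbons C5, C6, C2 and C8 stand in a row, with C5 and C8 as its methylene ends, and carbon dioxide, built from C7, O9 and the carbonyl oxygen.

Which bonds are gone? Two bonds break: C5-C7 breaks, and C8-O9 breaks.

Which bonds are new on the product side? No bond forms between atoms that are apart in the reactant. C5-C6 rises to a double bond, C2-C8 rises to a double bond, and O9-C7 rises to a double bond, while C6-C2 drops to a single bond.

A reaction energy is the difference between the separate, relaxed molecules of the two sides; all energies are electronic energies in the gas phase; both levels are run on one set of geometries, from B3LYP-D3(BJ)/def2-SVP. From B3LYP-D3(BJ)/def2-SVP to B3LYP-D3(BJ)/def2-TZVP this step's reaction energy goes from 4.5 kcal/mol to -1.9 kcal/mol; that is a shift of -6.4 kcal/mol; so the reaction energy changes sign with the level. Over 492 counted steps of this class, the median shift is -6.4 kcal/mol and eight of ten fall between -7.1 kcal/mol and -5.9 kcal/mol; this step, one of those counted, lies inside that span. On a further step of the class, its reaction energy at B3LYP-D3(BJ)/def2-SVP less 6.4 kcal/mol stands for the one at B3LYP-D3(BJ)/def2-TZVP, allowing 0.7 kcal/mol, as far as that span reaches from the median; what the margin covers is the shift's spread among the counted steps, not the error of either level. On this step 4.5 kcal/mol less 6.4 kcal/mol gives -1.9 kcal/mol, which is the value computed at B3LYP-D3(BJ)/def2-TZVP to the tenth. On the same geometries ωB97M-V/def2-TZVP gives this step a reaction energy of +3.5 kcal/mol. Whether the step is uphill or downhill therefore depends on the level.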